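What the forecaster could see was the drawn step: `[nH]1c2c(nc1C[N:3]1CCN(c3c4c([nH]c([nH]4)=O)ccc3)CC1)cccc2.C[CH2:8][Br:6]>>c12nc(C[N+:3]3(CCN(CC3)c3cccc4[nH]c([nH]c43)=O)[CH2:8]C)[nH]c1cccc2.[Br-:6]`. It was also told that N3-C8 forms and C8-Br6 breaks. What it could not see was any number of the calculation.

In kind, the step is a halide displacement at carbon by a tertiary amine.

The substrate carries a piperazine ring. N3 bears the benzimidazolylmethyl arm, and the other ring nitrogen bears the benzo ring of the cyclic urea. In the product N3 is bonded to four carbons and has a formal positive charge, and bromine has become bromide.

How high should the barrier be? The forecaster reasoned that two neutral partners would become a charge-separated ion pair. It expected only the attraction inside that pair to pay for the separation. The forecaster thought N3 the better nucleophile of the two ring nitrogens because it expected the other to share its lone pair with the aryl ring. It judged that the two ring carbons and the arm on N3 would add some cost. It expected the heteroaryl group on that arm to lower the donor power of N3 slightly, and it reasoned that the methyl group on C8 would add further cost. The acidic hydrogens of the substrate might help the leaving bromide a little, but the forecaster thought the near-linear geometry would keep it away from most of them.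

And what should the transition state look like? The forecaster reasoned that the need to separate charge would make the bromide depart strongly. It expected C8-Br6 to be clearly stretched at the transition state, and it expected N3-C8 to be fairly short there, though longer than in the product.

Now the calculation. Behind the energies and geometries stands the neural network potential OrbMol v2. Numbers mean gas-phase free energy (1 atm, 298 K, low modes after Grimme), counted from the partners' complex, except where stated.

How high is the step? For this step the computation yields a barrier of 32.0 kcal/mol. The blind forecast of 26.0 kcal/mol for the barrier lies 6.0 kcal/mol under the calculated value. A single initial conformer lies behind the barrier.

How far have the two bonds changed at the transition state? Wiberg bond orders and charges stem from GFN2-xTB. The computed structure carries an N3-C8 bond order of 0.35 in the transition state and a C8-Br6 bond order of 0.52.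

The new bond comes next. The optimised structures give N3-C8 of length 1.52 Å at the path's product end and an N3-C8 distance of 1.97 Å at the transition state. The forecast of 2.05 Å for N3-C8 is 0.08 Å longer than the calculated value.

The bond to bromine remains. In the calculation it measures a C8-Br6 distance of 1.95 Å at the path's start and a C8-Br6 distance of 2.53 Å at the saddle point. The guess of 2.50 Å for C8-Br6 is 0.03 Å shorter than the calculated value. The potential stands in for ωB97M-V with def2-TZVPD.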